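`C/[C:9](N)=[N:3]/[C:4](C)=[C:6](\C)N`

Start with the bonds. C9-C6 forms, and it is the one new bond of the step. Nothing is cut outright, but three existing bonds change: C4-C6 drops to a single bond, C4-N3 rises to a double bond, C9-N3 drops to a single bond. The reaction as drawn is `C/[C:9](N)=[N:3]/[C:4](C)=[C:6](\C)N>>C[C:9]1(N)[N:3]=[C:4](C)[C:6]1(C)N`.

Reading the left side: the backbone is an open chain of four atoms, C9, N3, C4, C6, in that sequence. C9 is double-bonded to N3, N3 is single-bonded to C4, and C4 is double-bonded to C6. C9 carries a methyl group and an amino group. C4 carries a methyl group. C6 carries a methyl group and an amino group. So the chain has two double bonds, linked through N3, and its two ends are C9 and C6.

Reading the right side: those two ends are joined, so a four-membered ring closes, made of C9, N3, C4 and C6. One double bond is left, and it lies inside the ring, between C4 and N3. C9 and C6 each end up with four single bonds: to a methyl group, to an amino group and to two ring atoms. All the substituents stay on the atoms that held them in the open chain.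

Conventions for these notes: what follows is electronic energy at B3LYP-D3(BJ)/def2-SVP in the gas phase wherever nothing else is named, with each barrier counted from the minimum at the reactant end of the path. Also, bond orders are Wiberg bond orders in the IAO basis.

Open questions, to be answered along the way. Where on the path does the transition state lie? Judged by the bond changes, what kind of transition state is it? How many stages does the path have? How high is the top? And where does the new bond reach the middle of its change?

Now along the path from the reactant end. The atoms to watch are C9 and C6, the two ends of the chain. 1% into the stretch of the path in which the bonds change, the electronic energy at B3LYP-D3(BJ)/def2-SVP in the gas phase stands at 33.0 kcal/mol above the minimum at the reactant end of the path; C9-C6 is 2.58 Å long (bond order 0.08).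

Next, look for the top of the climb. The transition state comes at 46% of the stretch of the path in which the bonds change. Judged by how far the bond changes have come, the transition state is central. The path has a single stage.

The height of that saddle point comes out as a 48.2 kcal/mol barrier in electronic energy above the minimum at the reactant end of the path at B3LYP-D3(BJ)/def2-SVP in the gas phase. Beside it stands a 48.0 kcal/mol barrier in electronic energy above the minimum at the reactant end of the path at ωB97M-V/def2-TZVP//B3LYP-D3(BJ)/def2-SVP in the gas phase.

Now the new bond itself. C9-C6 is half changed at 49% of the stretch of the path in which the bonds change. The molecule at that spot is the next thing to look at, again at the contact between the two chain ends. 49% into the stretch of the path in which the bonds change, the electronic energy at B3LYP-D3(BJ)/def2-SVP in the gas phase stands at 48.0 kcal/mol above the minimum at the reactant end of the path; C9-C6 is 2.15 Å long (bond order 0.46). At 49% of that stretch the path is not yet at its end: the energy there lies 31.4 kcal/mol above the minimum at the product end of the path. The step carries a reaction energy in electronic energy between the minima at the two ends of the path at B3LYP-D3(BJ)/def2-SVP in the gas phase that comes to 16.6 kcal/mol.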